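Which bonds change in the step `CC(C)C/[C:6](=[C:2](\C)[CH3:4])[CH:1]=[O:7]>>CC(C)C/[C:6]([C:2](C)=[CH2:4])=[CH:1]/[OH:7]`, and what stands on each side of it? The bond H4-O7 has to be made and the bond H4-C4 has to be broken. The step drawn here, read from left to right, is a [1,5] sigmatropic shift of hydrogen from a methyl group, cis to the carbonyl group, to the oxygen of an enone or enal, giving a dienol. The molecule on the left is an open-chain enal. Its aldehyde carbon C1 carries one hydrogen and is double-bonded to O7. C1 is joined to C6, which is double-bonded to C2. Besides C1, C6 carries an isobutyl group. C2 carries two methyl groups, and one of these is C4, which bears H4 among its three hydrogens. The molecule on the right is an open-chain dienol, an isomer of the enal, and both molecules are neutral. H4 passes from C4 to O7, and O7 stands as a hydroxyl oxygen on C1. C4, left with two hydrogens, is a methylene end. C4-C2 rises to a double bond and C2-C6 drops to a single bond. C6-C1 rises to a double bond and C1-O7 drops to a single bond. By reaction energy is meant the difference between the reactant and the product, each at its lowest located minimum; the geometries come from B3LYP-D3(BJ)/def2-SVP and stay the same at both levels; the comparison is of electronic energies in the gas phase. This step's reaction energy is 5.9 kcal/mol at M06-2X/def2-TZVP and 7.5 kcal/mol at ωB97M-V/def2-TZVP; that is a shift of +1.6 kcal/mol. Within the class, over 153 counted steps, the median shift is +1.8 kcal/mol, with eight of ten between +1.5 kcal/mol and +2.0 kcal/mol; this step, one of those counted, lies inside that span. As to a further step of the class, its reaction energy at M06-2X/def2-TZVP plus 1.8 kcal/mol stands for the one at ωB97M-V/def2-TZVP, allowing 0.3 kcal/mol, that span's farthest reach from its median; what the margin covers is the shift's spread among the counted steps, not the error of either level. Applied to this step, the rule turns 5.9 kcal/mol into 7.7 kcal/mol (plus 1.8 kcal/mol); the value computed at ωB97M-V/def2-TZVP is 7.5 kcal/mol, a gap of 0.2 kcal/mol, inside the margin.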